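`CC[N:8]=[N+:6]=[N-:3].N#Cc1cccc([C:9]#[CH:4])c1`

Start with what sits on the reacting atoms. On the azide, N8 bears the ethyl group, N6 stands in the middle and N3 is the free end. On the alkyne, C9 bears the benzene ring, which has a cyano group meta to the alkyne, and C4 bears a single hydrogen. The step as drawn: `CC[N:8]=[N+:6]=[N-:3].N#Cc1cccc([C:9]#[CH:4])c1>>CC[n:8]1[n:6][n:3][c:9](-c2cccc(C#N)c2)[cH:4]1`. The step drawn here, read from left to right, is a 1,3-dipolar cycloaddition of an azide to an alkyne. Two new bonds form, N8-C4 and N3-C9. The product is a five-membered ring. The ethyl group stays on N8, the aryl group stays on C9, and C4 keeps its hydrogen.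

The forecaster reasoned that the alkyne had to bend while the azide lost its linearity, and that neither partner was strongly activated. It thought the ethyl group on N8 brought no electronic activation. The meta cyano group should lower the alkyne orbital energies and speed the addition a bit, but the forecaster judged that help small because the meta position would allow no direct conjugation. The forecaster concluded that the barrier would be somewhat below that of an alkyl alkyne. For the far end of the path, the forecaster reasoned that two pi bonds were traded for two new sigma bonds. It expected the step to release energy on that account, with the aryl group conjugated to the new ring.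

Here the level is ωB97M-V/def2-TZVP//B3LYP-D3(BJ)/def2-SVP in the gas phase, energies are told in electronic energy and a barrier is measured from the separated molecules, save where something else is named. For the climb to the saddle point, the calculation gives a barrier that comes to 19.1 kcal/mol above the separated molecules, in electronic energy at ωB97M-V/def2-TZVP//B3LYP-D3(BJ)/def2-SVP in the gas phase. The blind forecast of 25.0 kcal/mol for the barrier in electronic energy above the separated molecules at ωB97M-V/def2-TZVP//B3LYP-D3(BJ)/def2-SVP in the gas phase turned out 5.9 kcal/mol too high.

Now the level. The barrier in electronic energy above the separated molecules in the gas phase, always with the saddle point and the minima on both sides as optimised at B3LYP-D3(BJ)/def2-SVP, comes to 13.7 kcal/mol at B3LYP-D3(BJ)/def2-SVP, 13.0 kcal/mol at B3LYP-D3(BJ)/6-31G(d), 21.4 kcal/mol at ωB97X-D/def2-TZVP and 19.1 kcal/mol at ωB97M-V/def2-TZVP. Two shifts against the geometry's own level go in these notes. With B3LYP-D3(BJ)/def2-SVP as the reference, B3LYP-D3(BJ)/6-31G(d)//B3LYP-D3(BJ)/def2-SVP moves the barrier, counted from the separated molecules, by no more than 0.7 kcal/mol, in electronic energy in the gas phase: the two values count as about the same. With B3LYP-D3(BJ)/def2-SVP as the reference, ωB97X-D/def2-TZVP//B3LYP-D3(BJ)/def2-SVP gives a barrier, counted from the separated molecules, that is 7.7 kcal/mol higher, in electronic energy in the gas phase.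

Now where the step leads. The path ends at a -73.0 kcal/mol reaction energy between the minima at the two ends of the path, in electronic energy at ωB97M-V/def2-TZVP//B3LYP-D3(BJ)/def2-SVP in the gas phase. The same two minima show a -71.3 kcal/mol reaction energy between the minima at the two ends of the path, in electronic energy at B3LYP-D3(BJ)/def2-SVP in the gas phase. The separate molecules show a -77.2 kcal/mol reaction energy between the separate, relaxed molecules of the two sides, in electronic energy at ωB97M-V/def2-TZVP//B3LYP-D3(BJ)/def2-SVP in the gas phase. The blind forecast of -62.0 kcal/mol for the reaction energy in electronic energy between the separate, relaxed molecules of the two sides at ωB97M-V/def2-TZVP//B3LYP-D3(BJ)/def2-SVP in the gas phase turned out 15.2 kcal/mol too high.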